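`N#CC[C@@H:2]1[CH:3]=[CH:8][S:7]1>>N#CC/[CH:2]=[CH:3]/[CH:8]=[S:7]`

`Brc1ccc([C@@H:2]2[CH:3]=[CH:8][S:7]2)cc1>>Brc1ccc(/[CH:2]=[CH:3]/[CH:8]=[S:7])cc1`

Read from left to right, both reactions drawn here are of one class: each is a four-electron ring opening of a 2H-thiete.

Same core in both reactions. Each reactant is a four-membered ring of one sulfur and three carbons. Going round it: C2 is singly bonded to C3, C3 is doubly bonded to C8, C8 is singly bonded to S7, and S7 is singly bonded to C2. C2 is the one saturated ring carbon, carrying a hydrogen and the group that varies. S7-C2 breaks in the cyanomethyl member and in the 4-bromophenyl member alike, and the drawing has no bond forming. That opens the ring to a chain running C2, C3, C8, S7. On the product side, C3-C2 rises to a double bond, C8-C3 drops to a single bond, and S7-C8 rises to a double bond. The one changed group sits directly on C2, an atom of the breaking bond. In the cyanomethyl member it is a methylene carrying a cyano group; in the 4-bromophenyl member it is a benzene ring with bromine para to C2. Each product is an open-chain unsaturated thioaldehyde, drawn trans about C2-C3, with the varied group still on C2.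

Either member's barrier starts from the reactant at its lowest located minimum; the energies in both media rest on the geometries optimised in the gas phase; gaps of 1.0 kcal/mol or less are left uncalled; every barrier below is an electronic energy at B3LYP-D3(BJ)/def2-SVP. In the gas phase the calculation gives 23.2 kcal/mol for the cyanomethyl member and 14.5 kcal/mol for the 4-bromophenyl member: the 4-bromophenyl member has the lower barrier, by 8.7 kcal/mol. In a conductor-like polarizable continuum model of toluene, the cyanomethyl member has a barrier of 22.4 kcal/mol and the 4-bromophenyl member one of 13.8 kcal/mol; between the two lies a gap of 8.6 kcal/mol, the 4-bromophenyl member being the lower. Set against the gas phase, the conductor-like model of toluene moves the cyanomethyl member's barrier by -0.8 kcal/mol and the 4-bromophenyl member's by -0.7 kcal/mol; taken as the 4-bromophenyl member's barrier less the cyanomethyl member's, the gap is -8.7 kcal/mol in the gas phase and -8.6 kcal/mol in the conductor-like model of toluene, a move of 0.1 kcal/mol. Across 114 counted pairs of 91 reactions in this class, a barrier's move has a median size of 0.6 kcal/mol, a gap's move one of 0.2 kcal/mol, and eight of ten gaps move by no more than 0.5 kcal/mol; where the gap is called in the gas phase, in 72 pairs, the order holds in the conductor-like model of toluene in 69, turns in none and is too close to call in 3; this pair is one of those counted. Should a further pair of this class come up, the estimate of the gap in the conductor-like model of toluene is the gap in the gas phase, to within 0.5 kcal/mol in eight cases of ten; the barriers themselves move at least twice as far: 0.6 kcal/mol in the median against 0.2 kcal/mol; these numbers are on the change of medium alone, not on how true the continuum model is. Worked on this pair: a move of 0.1 kcal/mol, within the allowance of 0.5 kcal/mol; and the order stands: the lower barrier is the 4-bromophenyl member's in the gas phase and in the conductor-like model of toluene.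

How often such an estimate holds was counted on some computed cases of the class; for further cases it may hold less often.

Outside that comparison, on the same geometries, the more reliable ωB97M-V/def2-TZVP gives gas-phase barriers of 29.0 kcal/mol for the cyanomethyl member and 22.3 kcal/mol for the 4-bromophenyl member.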